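How far along its path does the saddle point of this step lie, and where does that place the step among the steps of its class?

What stands on and next to the reacting atoms can be read off the drawn reaction, `C[N+:2](=[CH2:6])[N-:3]C(=O)C(F)(F)F.Cl[C:1]#[CH:9]>>C[N:2]1[CH2:6][CH:9]=[C:1](Cl)[N:3]1C(=O)C(F)(F)F`. In `C[N+:2](=[CH2:6])[N-:3]C(=O)C(F)(F)F`, a chain of three atoms reacts: C6, N2 and N3. C6 is a methylene end with two hydrogens. N2, in the middle of the chain, bears a methyl group and the formal positive charge, and a double bond joins it to C6. N3 bears the formal negative charge and a trifluoroacetyl group, attached through its carbonyl carbon; that carbonyl carbon in turn carries the trifluoromethyl group. In `Cl[C:1]#[CH:9]`, the two reacting atoms are the ends of the triple bond: C1 bears the chlorine and C9 bears one hydrogen.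

As drawn, from left to right, this step is a 1,3-dipolar cycloaddition of an azomethine imine to an alkyne.

Two new bonds join the ends of the chain to the ends of the alkyne. C6-C9 forms between the methylene carbon and the alkyne carbon that bears the hydrogen. N3-C1 forms between the acylated nitrogen and the alkyne carbon that bears the chlorine. No bond breaks in this step. Two bonds change their order instead. C6-N2 drops to a single bond. C9-C1, a triple bond in `C#CCl`, stands as a double bond in the product. The nitrogen-nitrogen bond is a single bond on both sides of the drawn reaction.

The product, `C[N:2]1[CH2:6][CH:9]=[C:1](Cl)[N:3]1C(=O)C(F)(F)F`, is a five-membered ring of N2, C6, C9, C1 and N3, and it carries no formal charges. Each group stays on its atom: N2 keeps the methyl group, N3 keeps the trifluoroacetyl group, C1 keeps the chlorine and C9 keeps its hydrogen. C6 is now a methylene group inside the ring, bonded to N2 and C9. The ring's one double bond lies between C9 and C1, and the two ring nitrogens stand side by side.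

How far a bond has come means the share that it has made of its change in Wiberg bond order between the path's two ends; energies are electronic, at B3LYP-D3(BJ)/def2-SVP, in the gas phase, counted from the complex of the two partners.

This step's barrier is 13.9 kcal/mol and its reaction energy -52.0 kcal/mol.

The saddle point in numbers: C6-C9 2.12 Å (bond order 0.36) and N3-C1 2.57 Å (bond order 0.16).

The 57 steps of its class, computed alike, have a median of 24% for how far the two forming bonds have come at the saddle point, and eight of ten lie between 23% and 26%; here it is 25% on the mean: this step lies at the upper edge of that span, within a point of its end.

Cut in two at their median reaction energy, -58.7 kcal/mol, these steps stand so: the more downhill half has its saddle points at a median of 24%, the other half at 25%: within a point of each other: in this class the two halves do not part; this step is of the less downhill half.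

Three classes computed alike, in the order of their median reaction energies, each with that median and with the median of how far the bonds have come at its saddle points: this step's class, 57 steps: -58.7 kcal/mol, 24%; a 1,3-dipolar cycloaddition of a sulfine (a thiocarbonyl oxide) to an alkene, 299 steps: -30.6 kcal/mol, 37%; an electrocyclic ring opening of a cyclobutene, 210 steps: -9.5 kcal/mol, 45%.

A next step of this step's class has 2 points to allow for around the class's median: eight of ten or more of its steps keep within that. At the more reliable ωB97M-V/def2-TZVP the median reaction energy for the 1,3-dipolar cycloaddition of a sulfine to an alkene would be about -27 kcal/mol in place of -30.6 kcal/mol.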